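`N#CC[C:3](CC#N)=[CH:2][CH2:1][N:7]=[N+:5]=[N-:8]`

A: N8-C3 has to form and N7-C1 has to break. Here is the step as drawn: `N#CC[C:3](CC#N)=[CH:2][CH2:1][N:7]=[N+:5]=[N-:8]>>N#CC[C:3](CC#N)([CH:2]=[CH2:1])[N:8]=[N+:5]=[N-:7]`.

B: What else changes in the drawing?

A: C1-C2 rises to a double bond and C2-C3 drops to a single bond. N5 stays the central nitrogen of the azide, and C3 keeps both of its cyanomethyl arms.

A: As drawn, from left to right, this step is a [3,3]-sigmatropic shift of an allylic azide (Winstein rearrangement).

B: How high is the saddle point, then, and which number deserves the name barrier?

A: Start from the convention: the level is ωB97M-V/def2-TZVP//B3LYP-D3(BJ)/def2-SVP in the gas phase and the energies are given in electronic energy, unless something else is named; a barrier is counted from the reactant at its lowest located minimum. On that footing the climb comes out as a barrier in electronic energy above the reactant at its lowest located minimum at ωB97M-V/def2-TZVP//B3LYP-D3(BJ)/def2-SVP in the gas phase that comes to 27.2 kcal/mol.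

B: What happens once vibrations enter?

A: Zero-point energy comes next, with a barrier in electronic energy with zero-point energy above the reactant at its lowest located minimum at ωB97M-V/def2-TZVP//B3LYP-D3(BJ)/def2-SVP in the gas phase that comes to 25.9 kcal/mol. Going from electronic energy to electronic energy with zero-point energy at B3LYP-D3(BJ)/def2-SVP in the gas phase lowers the barrier, counted from the reactant at its lowest located minimum, by 1.3 kcal/mol.

B: And enthalpy?

A: Here the calculation has a barrier in enthalpy above the reactant at its lowest located minimum at ωB97M-V/def2-TZVP//B3LYP-D3(BJ)/def2-SVP in the gas phase that comes to 25.4 kcal/mol. Going from electronic energy to enthalpy at B3LYP-D3(BJ)/def2-SVP in the gas phase lowers the barrier, counted from the reactant at its lowest located minimum, by 1.8 kcal/mol.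

B: Free energy?

A: The harmonic treatment gives a barrier in free energy (harmonic, 1 atm) above the reactant at its lowest located minimum at ωB97M-V/def2-TZVP//B3LYP-D3(BJ)/def2-SVP in the gas phase that comes to 28.0 kcal/mol. Going from electronic energy to free energy (harmonic, 1 atm) at B3LYP-D3(BJ)/def2-SVP in the gas phase moves the barrier, counted from the reactant at its lowest located minimum, by 0.8 kcal/mol, which counts as about the same.

B: What is done with the soft vibrations?

A: The treatment of low modes after Grimme gives each vibration an entropy between that of a harmonic oscillator and that of a free rotor, closer to the rotor the softer the vibration, while zero-point energy and enthalpy stay harmonic. That treatment gives a barrier in free energy (low modes after Grimme, 1 atm) above the reactant at its lowest located minimum at ωB97M-V/def2-TZVP//B3LYP-D3(BJ)/def2-SVP in the gas phase that comes to 26.9 kcal/mol.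

B: Does the standard state enter?

A: In the harmonic treatment, the other standard state gives a barrier in free energy (harmonic, 1 M) above the reactant at its lowest located minimum at ωB97M-V/def2-TZVP//B3LYP-D3(BJ)/def2-SVP in the gas phase that comes to 28.0 kcal/mol. With low modes after Grimme, the figure stands as a barrier in free energy (low modes after Grimme, 1 M) above the reactant at its lowest located minimum at ωB97M-V/def2-TZVP//B3LYP-D3(BJ)/def2-SVP in the gas phase that comes to 26.9 kcal/mol.

B: From where has all of this been counted?

A: Up to here, from the reactant at its lowest located minimum. The minimum at the reactant end of the path is a starting point of its own, and from it the calculation reaches a barrier in electronic energy above the minimum at the reactant end of the path at ωB97M-V/def2-TZVP//B3LYP-D3(BJ)/def2-SVP in the gas phase that comes to 27.4 kcal/mol.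

B: Where does the step lead?

A: The step shows a -0.4 kcal/mol reaction energy in electronic energy between the minima at the two ends of the path at B3LYP-D3(BJ)/def2-SVP in the gas phase. It also shows a -1.4 kcal/mol reaction energy in electronic energy between the minima at the two ends of the path at ωB97M-V/def2-TZVP//B3LYP-D3(BJ)/def2-SVP in the gas phase.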